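At the reactant end of the path stand two separate molecules, and each still has the bonds it is drawn with. The step as drawn is `CN(C)C(=O)[N-:9]/[N+:4](C)=[N:5]/C.C[C:3]#[CH:7]>>CN(C)C(=O)[N:9]1[N:4](C)[N:5](C)[CH:7]=[C:3]1C`. The step drawn here, read from left to right, is a 1,3-dipolar cycloaddition of an azimine to an alkyne.

The azimine `C/[N:5]=[N+:4](\C)[N-:9]C(=O)N(C)C` holds a chain of three nitrogen atoms, N9, N4 and N5. N9, at one end of the chain, has the negative formal charge and bears a carbonyl group that leads on to a dimethylamino group. N4, in the middle, has the positive formal charge and bears a methyl group. N5, at the other end, bears a methyl group and is drawn with a double bond to N4. The alkyne `[CH:7]#[C:3]C` has two carbon atoms joined by a triple bond: C3 bears a methyl group and C7 bears a hydrogen atom.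

In the product `C[C:3]1=[CH:7][N:5](C)[N:4](C)[N:9]1C(=O)N(C)C` the atoms N9, N4, N5, C7 and C3 make up a five-membered ring. Two bonds form, N5-C7 and N9-C3, so each end of the nitrogen chain is joined to one carbon of the alkyne. N5-N4 drops to a single bond. C7-C3, drawn triple in the alkyne, stands as a double bond in the ring. The formal charges on N9 and N4 are gone from the drawing, and the carbonyl group stays on N9.

The drawing shows which atoms end up joined. How the energy runs between the two ends is for the calculation to say. Unless something else is named, an energy here is an electronic energy at B3LYP-D3(BJ)/def2-SVP in the gas phase, and a barrier is counted from the complex of the two partners, and the bond orders are of Wiberg's kind, in the IAO basis.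

The atoms to look at are N5 and C7, and N9 and C3, the pairs that the new bonds join. At 4% of the stretch of the path in which the bonds change the electronic energy at B3LYP-D3(BJ)/def2-SVP in the gas phase is 9.0 kcal/mol above the complex of the two partners, with N5-C7 at 2.47 Å (bond order 0.08), N9-C3 at 2.69 Å (0.05). Along the path the bonds change in one stage.

Where does the transition state lie? The transition state comes at 40% of the stretch of the path in which the bonds change, and judged by how far the bond changes have come, the transition state is early.

How high does the transition state stand? The calculation finds a barrier of 18.0 kcal/mol in electronic energy above the complex of the two partners at B3LYP-D3(BJ)/def2-SVP in the gas phase. Beside it stands a barrier of 21.4 kcal/mol in electronic energy above the complex of the two partners at ωB97M-V/def2-TZVP//B3LYP-D3(BJ)/def2-SVP in the gas phase.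

Now return to N5 and C7, and to N9 and C3. At 96% of the stretch of the path in which the bonds change the electronic energy at B3LYP-D3(BJ)/def2-SVP in the gas phase is 27.2 kcal/mol below the complex of the two partners, with N5-C7 at 1.42 Å (bond order 1.08), N9-C3 at 1.63 Å (0.88). At 96% of that stretch the path is not yet at its end: the energy there lies 14.1 kcal/mol above the minimum at the product end of the path. The calculation gives a reaction energy in electronic energy between the minima at the two ends of the path at B3LYP-D3(BJ)/def2-SVP in the gas phase that comes to -41.3 kcal/mol.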